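Student: What has to happen in this rearrangement, and how high is the barrier?

Tutor: Look at the drawn reactant, `C/C=C(/C)[C:7](=[CH2:2])[N:8]([OH:9])[NH2:4]`. C7 is an alkene carbon. It bears the terminal methylene C2 through a double bond, a butenyl group with its own double bond, and the nitrogen N8. N8 carries two further groups: the hydroxyl group made of O9 and H9, and the amino nitrogen N4. In the product, `C/C=C(/C)[C:7]([CH3:2])([NH2:4])[N:8]=[O:9]`, C7 has four single bonds, C2 is part of a methyl group, N4 sits on C7, and N8 is doubly bonded to O9.

Setting the two drawings side by side gives the list of changes. C2-H9 forms and C7-N4 forms. O9-H9 breaks and N8-N4 breaks. N8-O9 rises to a double bond, and C7-C2 drops to a single bond. The reacting atoms make up a ring of six atoms at the transition state.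

What would one expect from the structures alone? A forecaster who saw no numbers reasoned that moving a hydrogen through a small cyclic arrangement should be geometrically demanding. It reasoned that shifting a nitrogen sideways in the same event would ask for partial bonds at several centres at once, so the barrier should be high. The forecaster thought that trading weak bonds for strong ones would give a real driving force. On the two new bonds, the forecaster argued that handing a proton to a polarised alkene should be comparatively easy, so H9 was expected near the middle between O9 and C2. It pictured the amino nitrogen as having only begun its approach to C7, and it expected the hydrogen transfer to be the further advanced of the two.

Now the saddle point itself. The optimised geometry shows C2-H9 at 1.78 Å and C7-N4 at 1.62 Å and O9-H9 at 1.05 Å and N8-N4 at 1.62 Å at the transition state. On the hydrogen's distance to carbon: the forecast of 1.35 Å for C2-H9 came out 0.43 Å too short. On the nitrogen's distance to carbon: the forecast of 2.05 Å for C7-N4 came out 0.43 Å too long.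

Lengths say where the atoms stand; bond orders say how much bonding there is. A word on definitions: charges are IAO charges and bond orders are Wiberg bond orders in the IAO basis, at B3LYP-D3(BJ)/def2-SVP on the data set's geometries. For the two forming bonds, the bond order of C2-H9 at the transition state, 0.20, is smaller than that of C7-N4, 0.66. Expressed as shares of the change, C2-H9 has made 21% of its change in bond order at the transition state, and C7-N4 has made 68% of its change in bond order. On these two bonds: the blind forecast that C2-H9 would be further along than C7-N4 at the transition state does not hold: at the transition state, C7-N4 is further along than C2-H9. For the two breaking bonds, O9-H9 has made 23% of its change in bond order at the transition state, and N8-N4 has made 30% of its change in bond order. On the two bonds of the amino nitrogen: C7-N4 is further along than N8-N4 at the transition state. Over the whole set, on average the four forming and breaking bonds stand at 35% of their change in bond order at the transition state, and the saddle point is early.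

Where does the charge sit in this picture? The calculation gives a charge of -0.63 e on C2 at the transition state and a charge of 0.21 e on C7, alongside a charge of 0.29 e on H9.

Only now the energies, and a convention is needed for them: barriers are counted from the reactant as the data set optimised it on its own; unless something else is named they are given in electronic energy, in the gas phase, at B3LYP-D3/TZVP. Bond orders and charges are ours, at B3LYP-D3(BJ)/def2-SVP on the geometries of the RGD1 data set; the energies are that set's own, at B3LYP-D3/TZVP; the set assigned the saddle point to this reaction with a trained classifier, and it reports no path followed from it at a DFT level. The calculation gives a barrier of 60.1 kcal/mol in electronic energy at B3LYP-D3/TZVP in the gas phase (above the reactant as the data set optimised it on its own). On the height of the barrier: the blind forecast of 42.0 kcal/mol for the barrier in electronic energy at B3LYP-D3/TZVP in the gas phase (above the reactant as the data set optimised it on its own) came out 18.1 kcal/mol too low. Comparing the two sides, the calculation gives a reaction energy in electronic energy at B3LYP-D3/TZVP in the gas phase (between the molecules of the two sides, each as the data set optimised it on its own) that comes to -11.5 kcal/mol. For the back reaction the calculation gives a reverse barrier in electronic energy at B3LYP-D3/TZVP in the gas phase (above the product as the data set optimised it on its own) that comes to 71.6 kcal/mol.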